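`C[C:7](=[N+:2]=[N-:4])/[C:5](C)=[CH:9]\C`

Start with the ring of atoms in which the bonds change: C7, C5, C9, N4 and N2, five of them at the saddle point. You can trace them in the reactant `C[C:7](=[N+:2]=[N-:4])/[C:5](C)=[CH:9]\C`. C7 carries the diazo group, with N2 bonded to C7 and N4 at the open end. C7 is also joined to C5, and C5 is double-bonded to C9. What does the product `C[C:7]1=[C:5](C)[CH:9](C)[N:4]=[N:2]1` show? The chain has closed on itself. C9-N4 forms, and it is the one new bond of the step. The drawing around it is rearranged as well. C9-C5 drops to a single bond. C7-C5 rises to a double bond. C7-N2 drops to a single bond. No bond breaks, and no atom leaves the molecule.

Where do the geometries come from? The saddle point and the minima on both sides of it were optimised at B3LYP-D3(BJ)/def2-SVP, and the two other levels are single points on those structures.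

Two questions are open, then. How high is the barrier of this ring closure at each of the three levels? And by how much does the number differ from that of the geometry's own level?

Before any energy you need the convention: energies are given in electronic energy at B3LYP-D3(BJ)/def2-SVP in the gas phase, unless something else is named, and a barrier is counted from the minimum at the reactant end of the path.

Now the barriers, level by level. According to the calculation, the barrier in electronic energy above the minimum at the reactant end of the path in the gas phase, always with the saddle point and the minima on both sides as optimised at B3LYP-D3(BJ)/def2-SVP, comes to 28.3 kcal/mol at B3LYP-D3(BJ)/def2-SVP, 32.2 kcal/mol at M06-2X/def2-TZVP and 29.0 kcal/mol at ωB97M-V/def2-TZVP.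

What about the energy of the step from end to end? At the geometry's own level you get a reaction energy in electronic energy between the minima at the two ends of the path at B3LYP-D3(BJ)/def2-SVP in the gas phase that comes to -13.5 kcal/mol. The next level in the row yields a reaction energy in electronic energy between the minima at the two ends of the path at M06-2X/def2-TZVP//B3LYP-D3(BJ)/def2-SVP in the gas phase that comes to -16.5 kcal/mol. The third one has a reaction energy in electronic energy between the minima at the two ends of the path at ωB97M-V/def2-TZVP//B3LYP-D3(BJ)/def2-SVP in the gas phase that comes to -20.5 kcal/mol.

That leaves the shifts of the barrier against the geometry's own level, taken in the same order. In electronic energy in the gas phase, the change from B3LYP-D3(BJ)/def2-SVP to M06-2X/def2-TZVP//B3LYP-D3(BJ)/def2-SVP raises the barrier, counted from the minimum at the reactant end of the path, by 3.8 kcal/mol. In electronic energy in the gas phase, the change from B3LYP-D3(BJ)/def2-SVP to ωB97M-V/def2-TZVP//B3LYP-D3(BJ)/def2-SVP moves the barrier, counted from the minimum at the reactant end of the path, by 0.6 kcal/mol, which counts as about the same.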